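The first reaction, `C[CH:2]=[O:6].[H]/N=[C:10](/C)[C:3]#C>>[H]/N=[C:10](/C)[O:6][C@H:2](C)[C:3]#C`, starts from acetaldehyde and an alkynyl imine. In acetaldehyde, C2 carries a methyl group and a hydrogen, and a double bond joins it to O6. In the imine, C10 is the imine carbon: it holds a double bond to a nitrogen that bears a hydrogen, and it also carries a methyl group and an ethynyl group attached through C3. The second reaction, `[H]/[N:11]=[C:1](\C)[CH2:12][CH:5]=C.C[OH:7]>>C=[CH:5][C:1](C)([NH2:11])[CH2:12][O:7]C`, starts from methanol and an imine with an allyl group. In methanol, O7 carries a methyl group and H7. In the allyl imine, C1 holds a double bond to N11, which bears a hydrogen, and C1 also carries a methyl group and the allyl group, whose methylene carbon C12 is joined to C5, the inner carbon of the terminal alkene.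

What changes in the first reaction can be read by tracing the ethynyl group. C10-C3 breaks, and the ethynyl group leaves the imine carbon. C3-C2 forms, and the ethynyl group now stands on the former carbonyl carbon. C10-O6 forms, and O6 becomes the link between the imine carbon and C2. C2-O6 drops to a single bond. The reacting atoms C2, O6, C10 and C3 form a ring of four atoms at the transition state. In the product, C10 still holds its double bond to the nitrogen and its methyl group. C2 bears a hydrogen, a methyl group and the ethynyl group, and the drawing marks it as a stereocentre. The carbonyl group of acetaldehyde is gone, and a carbon-oxygen-carbon link stands in its place.

In the second reaction, the vinyl group moves. C12-C5 breaks, and the vinyl group leaves the methylene carbon. C1-C5 forms, and the vinyl group now stands on the imine carbon. C12-O7 forms, and the methoxy group takes the place of the vinyl group on C12. O7-H7 breaks and N11-H7 forms, and the hydroxyl hydrogen of methanol ends on the imine nitrogen. C1-N11 drops to a single bond. At the transition state the reacting atoms C1, C5, C12, O7, H7 and N11 form a ring of six atoms. In the product, C1 bears four different groups: a vinyl group, a methyl group, an amino group and a methoxymethyl group. The imine group of the starting material has become an amine, and the hydroxyl group of methanol has become an ether link.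

Both starting imines carry a hydrogen on nitrogen and a methyl group on the imine carbon. In both drawings an unsaturated carbon group changes its carbon partner, and an oxygen gains a new carbon partner. The ethynyl group leaves an imine carbon, whereas the vinyl group arrives at one. The oxygen is a carbonyl oxygen in one drawing and a hydroxyl oxygen in the other. The imine double bond remains in the product of the first reaction and is gone from the product of the second. Read side by side in the drawings, one or more of the bonds that form or break in the second reaction end at a hydrogen atom, in the first reaction none does; both start from two molecules and end as one; the two are paired because their electronic barriers lie within 5.0 kcal/mol, their heavy atoms within three, they share no molecule and are not of one class. The hydrogens of acetaldehyde and the alkynyl imine sit on their methyl groups, on C2, on the imine nitrogen and at the alkyne end. Those of methanol and the allyl imine sit on their methyl groups, on C12, on C5, on the terminal alkene carbon, on N11 and on O7.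

Each barrier is counted from the separated molecules; all stand at ωB97M-V/def2-TZVP on geometries from B3LYP-D3(BJ)/def2-SVP in the gas phase. Temperature 298.15 K; zero-point and thermal terms from a frequency calculation at B3LYP-D3(BJ)/def2-SVP. From electronic energy to free energy, the first reaction's barrier in kcal/mol reads 72.0 (electronic energy), 71.4 (zero-point energy added), 70.9 (enthalpy), 84.0 (free energy, harmonic, 1 atm), 82.3 (free energy, low modes after Grimme, 1 M). For the second reaction, in kcal/mol: 75.8 in electronic energy, 73.9 with zero-point energy, 73.4 as an enthalpy, 85.5 as a free energy (harmonic, 1 atm), 83.7 as a free energy (low modes after Grimme, 1 M). From 1 atm to 1 M both free-energy barriers fall by 1.9 kcal/mol at 298.15 K (RT ln 24.46): in each reaction two molecules become one saddle point. What is left of the last step once the standard state is set aside, about +0.1 in the first reaction and about +0.1 kcal/mol in the second, is the low modes' treatment after Grimme.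

The second reaction's barrier is the higher in both: by 3.8 kcal/mol in electronic energy and by 1.4 kcal/mol in free energy (low modes after Grimme, 1 M), a gap narrower by 2.4 kcal/mol. Zero-point energy changes the first reaction's barrier less the second's by +1.3, the step to enthalpy by 0.0, the step to free energy by +1.0 and the last step by +0.1 kcal/mol; a plus raises the first reaction's barrier against the second's. The largest of the four parts is that of zero-point energy; in 57 of every 100 pairs of this kind (a hydrogen at the changing bonds in one reaction alone; both from two molecules to one) chosen as this one is, computed alike, in which one step leads at all, the same step leads. Adding zero-point energy moves the second reaction's barrier by -1.9 and the first reaction's by -0.6 kcal/mol: the second reaction's step is the lower.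

In the second reaction as drawn, O7-H7 is the hydroxyl bond of methanol, and it joins H7 to the oxygen that also bears a methyl group. Counted off the drawings, the first reaction has nine bonds to hydrogen at its start and the second thirteen. The first reaction has nine modes above 2,500 cm-1 in the two separate molecules and nine at the saddle point; the second has thirteen and twelve; in both the first count equals the number of bonds to hydrogen atoms; O7-H7, the one bond to hydrogen that breaks in the second reaction, stands beside one such mode that is missing at its saddle point; the first reaction has no bond to hydrogen that breaks and keeps every such mode. The modes above 2,500 cm-1 move the first reaction's barrier by +0.4 and the second's by -5.3 kcal/mol: the second reaction's part is the lower; all other modes together move the first's by -1.0 and the second's by +3.4 kcal/mol. As in 67 of 100 pairs of this kind, the reaction with a hydrogen among the atoms whose bonds form or break has the lower zero-point step; this share is counted over all pairs of the kind, and asks only which zero-point step is the lower. Stretches of bonds to hydrogen make up the modes above 2,500 cm-1; the second reaction's saddle point has one such stretch fewer than the two separate molecules, that of the bond to hydrogen that breaks, and that stretch's zero-point energy comes off the barrier; of the gap of 5.7 kcal/mol that the modes above 2,500 cm-1 put between the two zero-point steps, all other modes together close 4.4 kcal/mol again.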